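The bonds to make in `O=C(c1ccc([C:5]#[N+:1][S-:7])cc1)C(F)(F)F.[CH:6]#[CH:8]>>O=C(c1ccc(-[c:5]2[n:1][s:7][cH:8][cH:6]2)cc1)C(F)(F)F` are C5-C6 and S7-C8, and no bond breaks outright as drawn. C5 carries the benzene ring and is joined to N1, which is joined to S7. This three-atom chain has C5 and S7 as its ends, and each end takes one carbon of acetylene. The product has a ring of five atoms: C5, N1, S7, C8 and C6. C5-N1 is drawn triple on the left and stands in that ring on the right, and C6-C8 is drawn triple on the left and stands in that ring too. The trifluoromethyl ketone on the benzene ring comes through unchanged as drawn. The step drawn here, read from left to right, is a 1,3-dipolar cycloaddition of a nitrile sulfide to an alkyne.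

When I read a barrier, I want to know which level stands behind it. Here the saddle point and the minima on both sides were optimised at B3LYP-D3(BJ)/def2-SVP, and every other level is a single point on those geometries. How high is the barrier at the geometries' own level? What do the two single-point levels give for this saddle point? The level is B3LYP-D3(BJ)/def2-SVP in the gas phase and the energies are given in electronic energy, unless something else is named; a barrier is counted from the separated molecules. For the climb to the saddle point, the calculation arrives at a barrier in electronic energy above the separated molecules at B3LYP-D3(BJ)/def2-SVP in the gas phase that comes to 6.2 kcal/mol. The first single point brings a barrier in electronic energy above the separated molecules at B3LYP/6-31G(d)//B3LYP-D3(BJ)/def2-SVP in the gas phase that comes to 11.5 kcal/mol. The second single point brings a barrier in electronic energy above the separated molecules at ωB97X-D/6-311+G(d,p)//B3LYP-D3(BJ)/def2-SVP in the gas phase that comes to 11.1 kcal/mol.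

And what of the overall step, from the two starting molecules to the finished ring? The geometries' own level gives a -83.9 kcal/mol reaction energy in electronic energy between the separate, relaxed molecules of the two sides at B3LYP-D3(BJ)/def2-SVP in the gas phase. Next in line stands a -79.3 kcal/mol reaction energy in electronic energy between the separate, relaxed molecules of the two sides at B3LYP/6-31G(d)//B3LYP-D3(BJ)/def2-SVP in the gas phase. The third entry is a -86.4 kcal/mol reaction energy in electronic energy between the separate, relaxed molecules of the two sides at ωB97X-D/6-311+G(d,p)//B3LYP-D3(BJ)/def2-SVP in the gas phase.

Now back to the barrier, and to the distance of each single point from the level of the geometries, taken in the same order. In electronic energy in the gas phase, the change from B3LYP-D3(BJ)/def2-SVP to B3LYP/6-31G(d)//B3LYP-D3(BJ)/def2-SVP raises the barrier, counted from the separated molecules, by 5.3 kcal/mol. For the second single point, in electronic energy in the gas phase, the change from B3LYP-D3(BJ)/def2-SVP to ωB97X-D/6-311+G(d,p)//B3LYP-D3(BJ)/def2-SVP raises the barrier, counted from the separated molecules, by 4.9 kcal/mol.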